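In `C#CC(=C)[CH:4]([C:5]#C)[OH:3]>>[H]/[O+:3]=[C-:4]\C(=C)C#C.C#[CH:5]` the groups around C4 can be read from the drawing: C4 carries the hydroxyl oxygen O3, the hydrogen H4 and the ethynyl carbon C5. A carbon-hydrogen bond forms, a carbon-carbon bond breaks, a carbon-hydrogen bond breaks and a carbon-oxygen single bond becomes a double bond: this step and the other members of its class, steps that start from one molecule, taken from two public data sets and computed anew, share this pattern of bonds. Membership goes by the changing bonds and by which of them share an atom, not by what else the molecule bears; the largest member has 10 non-hydrogen atoms.

What is the reactant? The structure `C#CC(=C)[CH:4]([OH:3])[C:5]#C` is a single open-chain molecule, a secondary alcohol with two ethynyl groups and one alkene unit. The fourth group on C4 is an alkenyl carbon, and that carbon bears a terminal methylene and the other ethynyl group.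

Which bonds change at C4 and C5? C4-C5 breaks and C4-H4 breaks, and both of these bonds stand at C4. C5-H4 forms between the two partners of those bonds.

Which atoms make up the ring at the saddle point? Three of the four named atoms, C4, C5 and H4, form a ring there, and O3 lies outside it.

What is new in the products? The smaller product, `C#[CH:5]`, is ethyne, in which C5 bears the former H4 beside its triple bond. In `[H]/[O+:3]=[C-:4]\C(=C)C#C`, C4-O3 rises to a double bond, with a formal positive charge on O3 and a formal negative charge on C4. C4 now has two neighbours, O3 and the alkenyl carbon.

Measured from the minimum at the reactant end of the path, the two barriers share one level, B3LYP-D3(BJ)/def2-SVP, which also gave geometries and harmonic frequencies; the gas counts as ideal, 1 atm, 298.15 K; in this class one molecule passes through the saddle point. Three terms lead from the electronic barrier to the free energy of activation: zero-point energy, thermal enthalpy, and minus the temperature times the entropy, each as a change. The electronic barrier of this step, 83.7 kcal/mol, becomes 77.8 kcal/mol in free energy: the correction amounts to -5.9 kcal/mol. A lone molecule gives up neither its translation nor much of its rotation on the way up, so the entropy term stays small: -1.6 kcal/mol. Four in five of 199 counted steps of the class show a correction from -6.1 kcal/mol to -3.2 kcal/mol, median -4.2 kcal/mol; this step's correction lies inside that range. Taking 4.2 kcal/mol off the electronic barrier of each of these steps gave the one in free energy to within 1.9 kcal/mol in at least four cases in five: the margin to keep. Checked on this step itself: 79.5 kcal/mol from the rule, 77.8 kcal/mol from the calculation, a distance of 1.7 kcal/mol, inside the margin.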